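`C[C:4]#[N+:6][O-:9].C[C:3](C)=[CH:7]Cl`

Notes to self on the nitrile oxide plus chloroalkene cycloaddition, ring atoms first. The reacting atoms close a ring of five: C4, N6 and O9 from `C[C:4]#[N+:6][O-:9]`, and C3 and C7 from `C[C:3](C)=[CH:7]Cl`. In the nitrile oxide, C4 carries a methyl group and is triply bonded to N6, which holds the formal positive charge; O9 holds the formal negative charge. In the alkene, C3 carries two methyl groups, and C7 carries the chlorine and one hydrogen. The product is `C[C:4]1=[N:6][O:9][C:3](C)(C)[C@@H:7]1Cl`, a five-membered ring with the chlorine-bearing carbon next to the carbon-nitrogen double bond and the dimethyl carbon next to oxygen.

Bookkeeping from the drawings. C4-C7 forms. O9-C3 forms. C4-N6 is drawn triple on the left and double on the right. C7-C3 drops to a single bond. That is the whole list I need to keep in mind; the methyl groups and the chlorine only ride along.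

Questions to carry along the path. How high is the top? Where in the stretch of bond changes does the transition state lie? Do the bonds change in one go or in separate stages? And where do the two new bonds stand at the points I look at?

Conventions, so I do not mix things up later: bond orders are Wiberg bond orders in the IAO basis. Also, energies are given in electronic energy at B3LYP-D3(BJ)/def2-SVP in the gas phase, unless something else is named, and a barrier is counted from the complex of the two partners.

Start with the shape of the path as a whole, since that tells me how to read everything else. Along the path the bonds change in one stage. Next, the location of the top: the transition state comes at 30% of the stretch of the path in which the bonds change. On the same question, judged by how far the bond changes have come, the transition state is early.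

Now the height. The climb to the saddle point comes out as a 19.0 kcal/mol barrier in electronic energy above the complex of the two partners at B3LYP-D3(BJ)/def2-SVP in the gas phase. A single-point energy on the same geometry gives a 20.8 kcal/mol barrier in electronic energy above the complex of the two partners at ωB97M-V/def2-TZVP//B3LYP-D3(BJ)/def2-SVP in the gas phase.

Past the top, the thing to look at is the pair of contacts that become the ring bonds, carbon to carbon on one side and oxygen to carbon on the other. In the middle of the stretch, at 51% of the stretch of the path in which the bonds change the electronic energy at B3LYP-D3(BJ)/def2-SVP in the gas phase is 11.4 kcal/mol above the complex of the two partners, with C4-C7 at 1.92 Å (bond order 0.64), O9-C3 at 2.16 Å (0.43). For each contact there is also a midpoint marker of its own: C4-C7 is half changed at 43% of the stretch of the path in which the bonds change, and O9-C3 is half changed at 54% of that stretch.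

What to check next is the product end: are the two ring bonds at lengths I recognise as single bonds, and where does the energy sit against the starting complex? Looking at the closing ring there, at 98% of the stretch of the path in which the bonds change the electronic energy at B3LYP-D3(BJ)/def2-SVP in the gas phase is 28.3 kcal/mol below the complex of the two partners, with C4-C7 at 1.53 Å (bond order 0.99), O9-C3 at 1.64 Å (0.80).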